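In `C[C:3]1=[N+:9]([O-:8])CCC1.COCC[C:6]#[CH:4]>>COCC[C:6]1=[CH:4][C@@:3]2(C)CCC[N:9]2[O:8]1`, the carbon C3 of the left-hand ring carries a methyl group and is double-bonded to N9, which is formally positive and holds the formally negative oxygen O8; in the alkyne, C4 carries a hydrogen, while C6 carries a chain that ends in a methoxy group. The step drawn here, read from left to right, is a 1,3-dipolar cycloaddition of a nitrone to an alkyne. Two new bonds form, C3-C4 and O8-C6, C3-N9 drops to a single bond, and the C4-C6 triple bond becomes a ring double bond. The product holds two five-membered rings that share C3-N9, and the saddle point joins C3, N9, O8, C6 and C4 in a ring of five atoms.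

The forecaster reasoned that the quaternary carbon made at C3 would add to the barrier. It thought that the remote ether oxygen in the chain on C6 would do little electronically. The forecaster argued that bending the linear alkyne would cost energy. On the energy of the whole step, the forecaster judged that exchanging pi bonds for two new sigma bonds should release energy. It thought that the weak nitrogen-oxygen single bond in the product should hold back some of the gain.

Turning to numbers, here the level is ωB97M-V/def2-TZVP//B3LYP-D3(BJ)/def2-SVP in the gas phase, energies are told in electronic energy and a barrier is measured from the separated molecules, save where something else is named. The climb to the saddle point comes out as a 13.6 kcal/mol barrier at ωB97M-V/def2-TZVP//B3LYP-D3(BJ)/def2-SVP in the gas phase, in electronic energy, above the separated molecules. The blind forecast of 15.0 kcal/mol for the barrier in electronic energy above the separated molecules at ωB97M-V/def2-TZVP//B3LYP-D3(BJ)/def2-SVP in the gas phase proved 1.4 kcal/mol too high, which counts as a hit.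

A second starting point is the complex that the two molecules form. The same saddle point carries a 22.0 kcal/mol barrier at ωB97M-V/def2-TZVP//B3LYP-D3(BJ)/def2-SVP in the gas phase, in electronic energy, above the complex of the two partners. The level of the geometry optimisation returns a 7.2 kcal/mol barrier at B3LYP-D3(BJ)/def2-SVP in the gas phase, in electronic energy, above the separated molecules. Counted from the complex of the two partners the barrier in electronic energy at B3LYP-D3(BJ)/def2-SVP in the gas phase is 12.5 kcal/mol higher than counted from the separated molecules. The depth of the complex is no sharp number here: in a double-zeta basis close partners borrow each other's basis functions, and that lowers both the complex and the transition state by a few kcal/mol against the separated molecules.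

The level of theory comes next, on unchanged geometries. Side by side, the barrier in electronic energy above the separated molecules in the gas phase, always with the saddle point and the minima on both sides as optimised at B3LYP-D3(BJ)/def2-SVP, comes to 7.2 kcal/mol at B3LYP-D3(BJ)/def2-SVP, 6.5 kcal/mol at PBE0-D3(BJ)/def2-SVP, 14.8 kcal/mol at ωB97X-D/6-311+G(d,p), 9.9 kcal/mol at ωB97X-D/def2-SVP and 13.6 kcal/mol at ωB97M-V/def2-TZVP. Set against the level of the geometries, going from B3LYP-D3(BJ)/def2-SVP to PBE0-D3(BJ)/def2-SVP//B3LYP-D3(BJ)/def2-SVP, in electronic energy in the gas phase, moves the barrier, counted from the separated molecules, by 0.7 kcal/mol: the two values count as about the same. In the next comparison, going from B3LYP-D3(BJ)/def2-SVP to ωB97X-D/def2-SVP//B3LYP-D3(BJ)/def2-SVP, in electronic energy in the gas phase, raises the barrier, counted from the separated molecules, by 2.7 kcal/mol. The third comparison is of the same kind: going from B3LYP-D3(BJ)/def2-SVP to ωB97X-D/6-311+G(d,p)//B3LYP-D3(BJ)/def2-SVP, in electronic energy in the gas phase, raises the barrier, counted from the separated molecules, by 7.6 kcal/mol.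

What remains is where the step leads. The path ends at a reaction energy of -39.5 kcal/mol at ωB97M-V/def2-TZVP//B3LYP-D3(BJ)/def2-SVP in the gas phase, in electronic energy, between the minima at the two ends of the path. The geometry optimisation itself assigns a reaction energy of -35.2 kcal/mol at B3LYP-D3(BJ)/def2-SVP in the gas phase, in electronic energy, between the minima at the two ends of the path. The step also has a reaction energy of -47.9 kcal/mol at ωB97M-V/def2-TZVP//B3LYP-D3(BJ)/def2-SVP in the gas phase, in electronic energy, between the separate, relaxed molecules of the two sides. The blind forecast of -42.0 kcal/mol for the reaction energy in electronic energy between the separate, relaxed molecules of the two sides at ωB97M-V/def2-TZVP//B3LYP-D3(BJ)/def2-SVP in the gas phase proved 5.9 kcal/mol too high.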